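What the forecaster could see was the pair of drawn structures, the bonds that change, and the kind of calculation asked for; what it could not see was any length, bond order, charge or energy. The reactant is `CC(N)(O[CH2:7]C)[C:8](O)=[O:4]` and the product is `CC1(N)O[CH:7](C)[C:8]1(O)[OH:4]`. Reading the two drawings side by side is simple enough. In the reactant C7 is the ether carbon of the ethoxy group and carries H7, while C8 is the carboxyl carbon, double-bonded to O4. In the product there is a four-membered ring that holds one oxygen, and C8 bears two hydroxyl groups. Between the two drawings C7-C8 forms, O4-H7 forms and C7-H7 breaks. The double bond C8-O4 drops to a single bond. The four reacting atoms, C7, H7, O4 and C8, make up a ring of four atoms at the transition state.

The forecaster reasoned that a hydrogen handed over within such a tight four-atom ring would have poor orbital overlap. It reasoned that breaking a carbon-hydrogen bond in that cramped arrangement while a small ring closes should cost much more than an ordinary addition to a carbonyl group. The forecaster thought that the substituents would give scant help. It expected the amino and methyl groups to steady some positive character on the ether carbon as the hydrogen leaves like a hydride, though it was mistaken about the amino group, which sits on the saturated carbon beyond the ether oxygen and is not conjugated with C7. It also expected the hydroxyl group on the carboxyl carbon to make that carbon a poorer target for attack. On the look of the transition state, the forecaster argued that the product would give up the carbonyl group and take on a small ring, so that the reaction should be strongly uphill. It inferred that the transition state should therefore be late. The forecaster pictured the hydrogen as already close to the oxygen, and it pictured the new carbon-carbon bond as advanced but still long, because ring closure was expected to tighten last.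

The RGD1 data set reports no path followed from this saddle point at a DFT level; it assigned the saddle point to this reaction with a trained classifier. The saddle point and the energies are the set's: electronic energies at B3LYP-D3/TZVP in the gas phase, each side as the set optimised it. Ours, at B3LYP-D3(BJ)/def2-SVP on the set's geometries, are the bond orders (Wiberg, IAO basis) and the IAO charges.

At the saddle point the calculation gives lengths of 2.00 Å for C7-C8 and 1.26 Å for O4-H7 and 1.48 Å for C7-H7 at the transition state. The bond orders tell how much bonding stands behind these distances: the calculation gives C7-C8 with a bond order of 0.40, O4-H7 with a bond order of 0.33 and C7-H7 with a bond order of 0.27. The old carbonyl bond appears as C8-O4 with a bond order of 1.16. On how far each bond has come: C7-C8 has made 43% of its change in bond order, and O4-H7 has made 39% of its change in bond order. For the bond to hydrogen that is given up, C7-H7 has made 72% of its change in bond order. On these two against each other: C7-H7 is further along than C7-C8 at the transition state. Over the whole set, on average the three forming and breaking bonds stand at 51% of their change in bond order at the transition state. The charges show how the hydrogen looks in this picture: the calculation gives a charge of 0.35 e on H7 and a charge of -0.10 e on C7. On these charges, the guess of a hydride-like hydrogen and positive character on C7 does not hold. The two other atoms in the ring carry a charge of -0.62 e on O4 and a charge of 0.49 e on C8.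

Now the energies. The calculation gives a 91.2 kcal/mol barrier above the reactant. Between reactant and product it gives a 17.4 kcal/mol reaction energy. For the way back it gives a reverse barrier above the product that comes to 73.7 kcal/mol.

That leaves the four items, one by one. On the new carbon-carbon distance: the blind forecast of 2.05 Å for C7-C8 at the transition state was 0.05 Å too long, which counts as a hit. On the oxygen-hydrogen distance: the forecast of 1.30 Å for O4-H7 was 0.04 Å too long, which counts as a hit. On the position of the saddle point: the blind forecast that the transition state would be late does not hold: this is a central transition state. On the height: the blind forecast of 72.0 kcal/mol for the barrier was 19.2 kcal/mol too low.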